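In the reaction `COc1cccc(/[CH:9]=[CH:6]/[CH2:4][O:1][C:5](C(F)(F)F)=[NH:7])c1>>COc1cccc([C@H:9]([CH:6]=[CH2:4])[NH:7][C:5](C(F)(F)F)=[O:1])c1`, C5 bears the trifluoromethyl group, is doubly bonded to N7 and is singly bonded to O1. O1 leads to the methylene carbon C4, and C4 is joined to C6 of the alkene. The other alkene carbon, C9, bears the meta-methoxyphenyl group. The step drawn here, read from left to right, is a [3,3]-sigmatropic rearrangement of an allylic imidate to an amide (the Overman type). N7-C9 forms and O1-C4 breaks. C5-O1 rises to a double bond and N7-C5 drops to a single bond. C4-C6 rises to a double bond and C6-C9 drops to a single bond.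

The forecaster reasoned that the trifluoromethyl group would make C5 electron-poor, weaken the carbon-oxygen single bond and lower the barrier. It reasoned that the aryl group should stabilise positive character developing at C9. Against this the forecaster argued that the step would give up the conjugation between ring and alkene and would have to bring N7 over the benzylic carbon. The forecaster judged that the amide should be much more stable than the imidate, with its strong carbonyl. It expected the lost conjugation and the terminal vinyl group to claw back part of that gain. It expected the product to lie clearly below the reactant.

At the transition state the reacting atoms form a ring of six atoms, a chair. What follows is electronic energy at ωB97M-V/def2-TZVP on geometries from B3LYP-D3(BJ)/def2-SVP in the gas phase, with each barrier counted from the reactant at its lowest located minimum, wherever nothing else is named. The saddle point stands at a 35.6 kcal/mol barrier at ωB97M-V/def2-TZVP//B3LYP-D3(BJ)/def2-SVP in the gas phase, in electronic energy, above the reactant at its lowest located minimum. The blind forecast of 26.0 kcal/mol for the barrier in electronic energy above the reactant at its lowest located minimum at ωB97M-V/def2-TZVP//B3LYP-D3(BJ)/def2-SVP in the gas phase was 9.6 kcal/mol too low.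

Zero-point energy enters first, and the step shows a 34.2 kcal/mol barrier at ωB97M-V/def2-TZVP//B3LYP-D3(BJ)/def2-SVP in the gas phase, in electronic energy with zero-point energy, above the reactant at its lowest located minimum. In the same comparison, the barrier, counted from the reactant at its lowest located minimum, falls by 1.4 kcal/mol when electronic energy with zero-point energy takes the place of electronic energy at B3LYP-D3(BJ)/def2-SVP in the gas phase. Enthalpy comes next, with a 33.8 kcal/mol barrier at ωB97M-V/def2-TZVP//B3LYP-D3(BJ)/def2-SVP in the gas phase, in enthalpy, above the reactant at its lowest located minimum. Beside it, the barrier, counted from the reactant at its lowest located minimum, falls by 1.8 kcal/mol when enthalpy takes the place of electronic energy at B3LYP-D3(BJ)/def2-SVP in the gas phase. The free energy then brings a 36.2 kcal/mol barrier at ωB97M-V/def2-TZVP//B3LYP-D3(BJ)/def2-SVP in the gas phase, in free energy (harmonic, 1 atm), above the reactant at its lowest located minimum. A separate treatment of the soft vibrations brings a 35.3 kcal/mol barrier at ωB97M-V/def2-TZVP//B3LYP-D3(BJ)/def2-SVP in the gas phase, in free energy (low modes after Grimme, 1 atm), above the reactant at its lowest located minimum. The standard state of a free energy for a dissolved species is the fixed concentration to which that free energy is referred. On that footing the step shows a 36.2 kcal/mol barrier at ωB97M-V/def2-TZVP//B3LYP-D3(BJ)/def2-SVP in the gas phase, in free energy (harmonic, 1 M), above the reactant at its lowest located minimum and a 35.3 kcal/mol barrier at ωB97M-V/def2-TZVP//B3LYP-D3(BJ)/def2-SVP in the gas phase, in free energy (low modes after Grimme, 1 M), above the reactant at its lowest located minimum.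

The structures can also stay as they are while the method changes. Keeping the structures of the saddle point and of the minima on both sides as B3LYP-D3(BJ)/def2-SVP gave them, the barrier in electronic energy above the reactant at its lowest located minimum in the gas phase is 30.7 kcal/mol at B3LYP-D3(BJ)/def2-SVP, 35.4 kcal/mol at PBE0-D3(BJ)/def2-SVP, 33.5 kcal/mol at PBE0-D3(BJ)/def2-TZVP, 38.1 kcal/mol at ωB97X-D/def2-SVP and 35.6 kcal/mol at ωB97M-V/def2-TZVP. Against the geometry's own level, going from B3LYP-D3(BJ)/def2-SVP to PBE0-D3(BJ)/def2-SVP//B3LYP-D3(BJ)/def2-SVP, in electronic energy in the gas phase, raises the barrier, counted from the reactant at its lowest located minimum, by 4.7 kcal/mol. Likewise, going from B3LYP-D3(BJ)/def2-SVP to PBE0-D3(BJ)/def2-TZVP//B3LYP-D3(BJ)/def2-SVP, in electronic energy in the gas phase, raises the barrier, counted from the reactant at its lowest located minimum, by 2.8 kcal/mol. Finally, going from B3LYP-D3(BJ)/def2-SVP to ωB97X-D/def2-SVP//B3LYP-D3(BJ)/def2-SVP, in electronic energy in the gas phase, raises the barrier, counted from the reactant at its lowest located minimum, by 7.4 kcal/mol.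

The step leads to the amide `C=C[C@H](NC(=O)C(F)(F)F)c1cccc(OC)c1`. The path shows a -18.9 kcal/mol reaction energy at ωB97M-V/def2-TZVP//B3LYP-D3(BJ)/def2-SVP in the gas phase, in electronic energy, between the minima at the two ends of the path. The geometry's own level shows a -19.3 kcal/mol reaction energy at B3LYP-D3(BJ)/def2-SVP in the gas phase, in electronic energy, between the minima at the two ends of the path. The reaction has a -14.3 kcal/mol reaction energy at ωB97M-V/def2-TZVP//B3LYP-D3(BJ)/def2-SVP in the gas phase, in electronic energy, between the reactant and the product, each at its lowest located minimum. The blind forecast of -15.0 kcal/mol for the reaction energy in electronic energy between the reactant and the product, each at its lowest located minimum at ωB97M-V/def2-TZVP//B3LYP-D3(BJ)/def2-SVP in the gas phase was 0.7 kcal/mol too low, which counts as a hit.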